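`CC(=O)[N-:7][N+:5](C)=[CH2:3].C/[CH:2]=[CH:9]\CC#N`

Let us stand at the board and read the two partners as drawn. N7 carries an acetyl group and a formal negative charge. Its neighbour N5 carries a methyl group and the formal positive charge, and N5 is double-bonded to the methylene end C3. On the other partner, C2 and C9 are the two alkene carbons. C2 bears a methyl group, and C9 bears a cyanomethyl group, which keeps the cyano group one carbon away from the reacting atom. We write the step out in full: `CC(=O)[N-:7][N+:5](C)=[CH2:3].C/[CH:2]=[CH:9]\CC#N>>CC(=O)[N:7]1[N:5](C)[CH2:3][C@H:2](C)[C@@H:9]1CC#N`.

The step drawn here, read from left to right, is a 1,3-dipolar cycloaddition of an azomethine imine to an alkene.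

The new bonds are C3-C2 and N7-C9. C3-N5 and C2-C9 each drop to a single bond. The product holds a saturated five-membered ring with both nitrogens in it.

What should we look for from these structures alone? The forecaster reasoned that the acetyl group would slow the addition by making N7 less nucleophilic. It thought that an alkene with only alkyl substituents would be neither strongly activated nor polarized. The forecaster concluded that both features would raise the barrier. For the overall energy, the forecaster reasoned that trading two double bonds for two new sigma bonds would release a great deal of energy. It argued that the lost delocalization of the negative charge on N7 would temper that gain.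

Now we need numbers. What follows is electronic energy at ωB97M-V/def2-TZVP on geometries from B3LYP-D3(BJ)/def2-SVP in the gas phase, with each barrier counted from the separated molecules, wherever nothing else is named. The transition state in the calculation is endo. The climb to it comes out as a barrier of 13.9 kcal/mol above the separated molecules, in electronic energy at ωB97M-V/def2-TZVP//B3LYP-D3(BJ)/def2-SVP in the gas phase.

The blind forecast of 22.0 kcal/mol for the barrier in electronic energy above the separated molecules at ωB97M-V/def2-TZVP//B3LYP-D3(BJ)/def2-SVP in the gas phase turned out 8.1 kcal/mol too high.

Where do we start the count? The two partners can also meet in a complex, and that minimum is a starting point of its own. The same saddle point then carries a barrier of 18.5 kcal/mol above the complex of the two partners, in electronic energy at ωB97M-V/def2-TZVP//B3LYP-D3(BJ)/def2-SVP in the gas phase. Counted from the complex of the two partners the barrier in electronic energy at B3LYP-D3(BJ)/def2-SVP in the gas phase is 6.2 kcal/mol higher than counted from the separated molecules. One caution: in a basis of this size each partner borrows the other's basis functions once the two are close, which lowers the complex and the transition state by a few kcal/mol against the separated molecules (basis-set superposition).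

Next we hold the structures still and change only the method. Keeping the structures of the saddle point and of the minima on both sides as B3LYP-D3(BJ)/def2-SVP gave them, the barrier in electronic energy above the separated molecules in the gas phase is 6.6 kcal/mol at B3LYP-D3(BJ)/def2-SVP, 14.0 kcal/mol at M06-2X/def2-TZVP, 12.2 kcal/mol at ωB97X-D/6-311+G(d,p), 9.3 kcal/mol at ωB97X-D/def2-SVP and 13.9 kcal/mol at ωB97M-V/def2-TZVP.

Let us take the shifts one at a time. From B3LYP-D3(BJ)/def2-SVP to ωB97X-D/def2-SVP//B3LYP-D3(BJ)/def2-SVP the barrier, counted from the separated molecules, rises by 2.7 kcal/mol; both barriers are in electronic energy in the gas phase. Next on the board, from B3LYP-D3(BJ)/def2-SVP to ωB97X-D/6-311+G(d,p)//B3LYP-D3(BJ)/def2-SVP the barrier, counted from the separated molecules, rises by 5.6 kcal/mol; both barriers are in electronic energy in the gas phase. Last of the three, from B3LYP-D3(BJ)/def2-SVP to M06-2X/def2-TZVP//B3LYP-D3(BJ)/def2-SVP the barrier, counted from the separated molecules, rises by 7.4 kcal/mol; both barriers are in electronic energy in the gas phase.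

Two continuum media remain, each with two models. At B3LYP-D3(BJ)/def2-SVP, in electronic energy, a conductor-like polarizable continuum model of toluene in place of the gas phase raises the barrier, counted from the separated molecules, by 1.8 kcal/mol, and at B3LYP-D3(BJ)/def2-SVP, in electronic energy, the SMD (solvation model based on density) continuum model of toluene in place of the gas phase raises the barrier, counted from the separated molecules, by 1.9 kcal/mol. Our other medium comes next: at B3LYP-D3(BJ)/def2-SVP, in electronic energy, a conductor-like polarizable continuum model of acetonitrile in place of the gas phase raises the barrier, counted from the separated molecules, by 3.0 kcal/mol, and at B3LYP-D3(BJ)/def2-SVP, in electronic energy, the SMD (solvation model based on density) continuum model of acetonitrile in place of the gas phase raises the barrier, counted from the separated molecules, by 2.7 kcal/mol.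

That leaves the place where the step leads. The path spans a reaction energy of -37.3 kcal/mol between the minima at the two ends of the path, in electronic energy at ωB97M-V/def2-TZVP//B3LYP-D3(BJ)/def2-SVP in the gas phase. Its ends also carry a reaction energy of -34.2 kcal/mol between the minima at the two ends of the path, in electronic energy at B3LYP-D3(BJ)/def2-SVP in the gas phase. The two sides show a reaction energy of -45.4 kcal/mol between the separate, relaxed molecules of the two sides, in electronic energy at ωB97M-V/def2-TZVP//B3LYP-D3(BJ)/def2-SVP in the gas phase. The blind forecast of -31.0 kcal/mol for the reaction energy in electronic energy between the separate, relaxed molecules of the two sides at ωB97M-V/def2-TZVP//B3LYP-D3(BJ)/def2-SVP in the gas phase turned out 14.4 kcal/mol too high.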